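`C[CH2:9][CH2:6][C:4](C)(N)[N:8]=O`

Let us take this one apart bond by bond. C9-N8 forms. C6-C9 breaks, and C4-N8 breaks as well. That is the whole list of bonds made and lost, and you can read it straight off the labelled reaction `C[CH2:9][CH2:6][C:4](C)(N)[N:8]=O>>C[C:4](N)=[CH2:6].C[CH2:9][N:8]=O`.

Look at the reactant, `C[CH2:9][CH2:6][C:4](C)(N)[N:8]=O`. C4 carries a methyl group, an amino group, the nitroso nitrogen N8 and the methylene C6. C6 is joined to C9, and C9 bears the terminal methyl group. What comes out? The nitroso group leaves C4 and ends on C9, giving `C[CH2:9][N:8]=O`, while C4 and C6 stay joined in `[CH2:6]=[C:4](C)N`, where C4-C6 rises to a double bond. Trace the reacting atoms round: C4, C6, C9, N8 and again C4. At the transition state they form a ring of four atoms.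

Now the questions you want settled. Where along the path does the transition state lie? How high is it? And of the two bonds that break, which one goes ahead of the other?

Two conventions, so that you know what every number means. On the energies, the level is B3LYP-D3(BJ)/def2-SVP in the gas phase and the energies are given in electronic energy, unless something else is named; a barrier is counted from the minimum at the reactant end of the path. On the electronic bookkeeping, the charges are IAO charges and the bond orders are of Wiberg's kind, in the IAO basis.

Start at the reactant end and look at the four-atom ring: how long is each of the three bonds, and what does standing there cost? In the calculation, at 2% of the stretch of the path in which the bonds change the electronic energy at B3LYP-D3(BJ)/def2-SVP in the gas phase is 25.5 kcal/mol above the minimum at the reactant end of the path, with C9-N8 at 2.42 Å (bond order 0.05), C6-C9 at 1.77 Å (0.94), C4-N8 at 1.56 Å (0.85).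

Next, find the top. Where is it? The transition state comes at 43% of the stretch of the path in which the bonds change. And how high? The path's own summit corresponds to a barrier in electronic energy above the minimum at the reactant end of the path at B3LYP-D3(BJ)/def2-SVP in the gas phase that comes to 64.1 kcal/mol. A single-point energy on the same geometries yields a barrier in electronic energy above the minimum at the reactant end of the path at ωB97M-V/def2-TZVP//B3LYP-D3(BJ)/def2-SVP in the gas phase that comes to 73.2 kcal/mol.

Step just past the summit and look at the same three bonds again. Keep your eye on the carbon-carbon distance between C6 and C9, on the contact between C9 and N8, and on what still holds N8 to C4. The computed path shows that at 51% of the stretch of the path in which the bonds change the electronic energy at B3LYP-D3(BJ)/def2-SVP in the gas phase is 62.4 kcal/mol above the minimum at the reactant end of the path, with C9-N8 at 2.07 Å (bond order 0.52), C6-C9 at 2.42 Å (0.21), C4-N8 at 1.84 Å (0.46).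

You now have two snapshots of the ring with lengths and bond orders side by side, and you can compare them for yourself. One question is still open: in what sequence do the two breaking bonds go? As for that, along the path C4-N8 lags behind C6-C9.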